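`[CH:5]#[N+:2][CH2-:6].FC(F)(F)c1ccc(C[C:8]#[CH:7])cc1`

Which bonds have to be made and broken between C5, C6, C7 and C8? The reaction as drawn puts them on view: `[CH:5]#[N+:2][CH2-:6].FC(F)(F)c1ccc(C[C:8]#[CH:7])cc1>>FC(F)(F)c1ccc(C[C:8]2=[CH:7][CH:5]=[N:2][CH2:6]2)cc1`. As drawn, from left to right, this step is a 1,3-dipolar cycloaddition of a nitrile ylide to an alkyne.

Two bonds form. C5-C7 joins the hydrogen-bearing end of the ylide to the terminal carbon of the alkyne, and C6-C8 joins the methylene end of the ylide to the internal carbon of the alkyne. The drawing shows no bond that breaks outright. C7-C8 drops to a double bond, and the carbon-nitrogen triple bond of the ylide becomes a double bond.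

What sits at the reacting atoms of the ylide? C5 bears one hydrogen and is triply bonded to N2, which carries the formal positive charge. C6 is a methylene carbon on N2 and carries the formal negative charge.

What sits at the reacting atoms of the alkyne? C7 bears one hydrogen. C8 bears a methylene linker to a benzene ring, and that ring has a trifluoromethyl group para to the linker.

What is new in the product? A five-membered ring of N2, C5, C7, C8 and C6 has closed, with the benzylic chain on C8. C6 is now a ring methylene between N2 and C8, and the formal charges are gone.

Gas phase, electronic energies, barriers from the complex of the two partners; the geometries come from B3LYP-D3(BJ)/def2-SVP. At B3LYP/def2-SVP this step's barrier is 14.5 kcal/mol, at B3LYP-D3(BJ)/def2-SVP 13.7 kcal/mol: a move by -0.8 kcal/mol. The class's own record, 61 steps computed alike: a median move of -1.7 kcal/mol, eight of ten from -2.8 kcal/mol to +0.2 kcal/mol: this step lies inside that span. The steps scatter around the class's median move, -1.7 kcal/mol, by more than its size, so mind the allowance first; for a next step of this class computed alike, add the class's median to its barrier at B3LYP/def2-SVP and allow 1.9 kcal/mol either way for the barrier at B3LYP-D3(BJ)/def2-SVP: among the steps counted the allowance covered eight of ten or more. If nothing is added, this step's barrier at B3LYP/def2-SVP is 0.8 kcal/mol off the one at B3LYP-D3(BJ)/def2-SVP; the class's median added gives a sum of 12.8 kcal/mol, 0.9 kcal/mol away: within the allowance; here the barrier at B3LYP/def2-SVP taken as it is lies nearer than the sum. This step is itself among the 61 steps counted.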